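Bonds to make and break in `C[C@@H](O)[CH2:1][CH:7]=O>>C[C@@H](O)[CH:1]=[C:7]=O.[H][H]`: H1-H7 forms, C1-H1 and C7-H7 break. Steps of two public data sets, computed anew, with the same pattern of forming, breaking and order-changing bonds between the same elements make up its class.

Note to self, reading the left side: the reactant `C[C@@H](O)[CH2:1][CH:7]=O` is an aldehyde on a chain of four carbons. C7 is the aldehyde carbon: it carries the carbonyl oxygen and H7, and it is bonded to C1. C1 is a methylene carbon carrying H1 and a second hydrogen, and its remaining bond goes to the carbon that holds the hydroxyl group. That carbon also bears a methyl group and one hydrogen, and it is drawn as a stereocentre with a defined configuration, the same on both sides of the arrow. None of its bonds stands among the bonds that change.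

The two hydrogens that end up bonded to each other start on neighbouring carbons, H1 on C1 and H7 on C7. The hydroxyl group keeps its hydrogen. There is one molecule on the left side and no second reagent; two molecules stand on the right.

C1-C7 rises to a double bond. The right side is `C[C@@H](O)[CH:1]=[C:7]=O`, a ketene, and `[H][H]`, dihydrogen. In the ketene, C1 bears one hydrogen and the new double bond to C7, and C7 bears no hydrogen and has double bonds to C1 and to the oxygen. The H1-H7 bond is the whole of the second product. At the saddle point the reacting atoms C1, H1, H7 and C7 form a ring of four atoms.

Electronic energies in the gas phase, barriers from the minimum at the reactant end of the path; both levels on geometries from B3LYP-D3(BJ)/def2-SVP. Between M06-2X/def2-TZVP and ωB97M-V/def2-TZVP this step's barrier moves by -1.0 kcal/mol: from 86.3 kcal/mol to 85.3 kcal/mol. That move has a median of -0.5 kcal/mol in its class (89 steps computed alike) and runs from -2.1 kcal/mol to +0.2 kcal/mol in eight of ten: this step lies inside that span. Between M06-2X/def2-TZVP and ωB97M-V/def2-TZVP the class's median move is small, -0.5 kcal/mol: on a next step of this class computed alike it is the allowance that counts: 1.6 kcal/mol around the barrier at M06-2X/def2-TZVP with the median added, as in eight of ten or more of these steps. For this step the sum is 85.8 kcal/mol and the barrier at ωB97M-V/def2-TZVP 85.3 kcal/mol: 0.5 kcal/mol apart, within the allowance; taken as it is, the barrier at M06-2X/def2-TZVP misses that at ωB97M-V/def2-TZVP by 1.0 kcal/mol; this step is itself among the 89 steps counted.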